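`C[CH2:4][CH:9](C)[N:7]1[O:8][CH2:2]1`

Start with what you can see on the drawing. N7 sits in a three-membered ring with O8 and C2, and its one substituent outside the ring is C9. That carbon carries a methyl group and an ethyl group, and C4 is the methylene end of the ethyl group, bonded to C9. Here is the reaction as drawn: `C[CH2:4][CH:9](C)[N:7]1[O:8][CH2:2]1>>C[CH2:4]/[N:7]=[CH:9]/C.[O:8]=[CH2:2]`. Compare the two sides and you can list the changes yourself. C4-N7 forms and C9-C4 breaks, so the ethyl group moves from C9 to N7. C2-N7 and N7-O8 break, so the ring is lost. C9-N7 gains double-bond character in the imine, and C2-O8 gains double-bond character in formaldehyde.

What would you guess from this alone? From the structures one would expect the nitrogen-oxygen bond to be the weakest link. The forecaster reasoned that its stretching would leave N7 short of electrons and would pull the ethyl group across. The forecaster thought this shift to nitrogen would be intrinsically costly. The forecaster reasoned that C9-C4 and the nitrogen-oxygen stretch would define the transition state, and that C2-N7 would give way only once the ring had opened. The forecaster pictured a path in two stages: migration and ring opening, then loss of formaldehyde. The forecaster concluded that the transition state would be central.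

Now follow the path itself, and note the convention: unless something else is named, an energy here is an electronic energy at B3LYP-D3(BJ)/def2-SVP in the gas phase, and a barrier is counted from the minimum at the reactant end of the path. Note also that by bond order is meant the Wiberg bond order in the IAO basis. Put your finger on N7-O8 and C4-N7: 24% into the stretch of the path in which the bonds change, the electronic energy at B3LYP-D3(BJ)/def2-SVP in the gas phase stands at 52.6 kcal/mol above the minimum at the reactant end of the path; C4-N7 is 1.87 Å long (bond order 0.40), C9-C4 is 1.83 Å long (0.54), C2-N7 is 1.56 Å long (0.79), N7-O8 is 2.18 Å long (0.30).

Where does the transition state lie? The transition state comes at 27% of the stretch of the path in which the bonds change. The blind forecast that the transition state would be central holds: judged by how far the bond changes have come, the transition state is central.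

How high is the climb? The climb comes out as a 53.0 kcal/mol barrier in electronic energy above the minimum at the reactant end of the path at B3LYP-D3(BJ)/def2-SVP in the gas phase. Beside it stands a 54.2 kcal/mol barrier in electronic energy above the minimum at the reactant end of the path at ωB97M-V/def2-TZVP//B3LYP-D3(BJ)/def2-SVP in the gas phase. On the height: the blind forecast of 38.0 kcal/mol for the barrier in electronic energy above the minimum at the reactant end of the path at B3LYP-D3(BJ)/def2-SVP in the gas phase was 15.0 kcal/mol too low.

Do the bonds change together or one after the other? Along the path N7-O8 changes before C2-N7. N7-O8 reaches half of its change at 17% of the stretch of the path in which the bonds change, and C2-N7 reaches half of its change at 42% of that stretch. As for the sequence of the migration and the loss of formaldehyde, the blind forecast that C9-C4 would change before C2-N7 along the path has the numbers leaning for it: they put C9-C4 ahead, though not by enough on every measure for a firm call. The forecast that the path would run in two stages does not hold: the path runs in one stage.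

Next look at C9-C4 and C2-N7: 76% into the stretch of the path in which the bonds change, the electronic energy at B3LYP-D3(BJ)/def2-SVP in the gas phase stands at 2.8 kcal/mol below the minimum at the reactant end of the path; C4-N7 is 1.46 Å long (bond order 0.98), C9-C4 is 2.28 Å long (0.02), C2-N7 is 2.09 Å long (0.26), N7-O8 is 2.68 Å long (0.11).

At 76% of that stretch the path is not yet at its end: the energy there lies 30.0 kcal/mol above the minimum at the product end of the path. The whole step has a reaction energy of -32.8 kcal/mol in electronic energy between the minima at the two ends of the path at B3LYP-D3(BJ)/def2-SVP in the gas phase.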